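Notes to self on the propene transfer hydrogenation. What the forecaster could see: the two drawn reactants, the two drawn products, the list of bonds that change, and the level and medium. What it could not see: any length, any bond order, any energy.

The structures, so I can find my way back in. The whole step is `C[CH:1]=[CH2:2].N[CH:9](O)[CH3:4]>>N[C:9](O)=[CH2:4].C[CH2:1][CH3:2]`. Partner A is `[CH3:4][CH:9](N)O`, which bears H4, C4, H9 and C9, and partner B is `[CH2:2]=[CH:1]C`, which bears C1 and C2. C9 carries the amino group, the hydroxy group, H9 and the methyl carbon C4. C1 is the inner carbon of the alkene and carries a methyl group; C2 is the terminal methylene end. Two hydrogens cross over. C1-H9 forms and C2-H4 forms. H9-C9 breaks and H4-C4 breaks. C9-C4 rises to a double bond, and C1-C2 drops to a single bond. The reacting atoms C1, C2, H4, C4, C9 and H9 make a ring of six atoms at the saddle point. The products are `C=C(N)O` and `CCC`.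

Now the forecaster's line of thought, compressed. The forecaster reasoned that the lone pairs on nitrogen and oxygen push electron density into the bond from C9 to H9, so that H9 should be hydride-like. It reasoned that H9 would travel toward the more substituted carbon C1, while H4 would go to the terminal carbon C2 like a proton. The forecaster thought that this polarisation and the two heteroatom groups would bring the barrier down relative to a plain alkane as hydrogen source. The forecaster argued that breaking two bonds to hydrogen in a cyclic arrangement should nevertheless stay costly, and its number for the barrier was set on that balance. On the energy balance, the forecaster judged that hydrogenating the alkene would roughly pay for making the new double bond next to nitrogen and oxygen, so that the step should be close to thermoneutral and the saddle point should lie in the middle of the path. The forecaster inferred that the hydride-like transfer would run ahead, so C1-H9 should be the shorter of the two new bonds at the saddle point.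

On to the calculation, geometry before energy. The saddle point has a single imaginary frequency of 1469i cm-1, and the path has a single stage. For the bond from the inner alkene carbon to its incoming hydrogen, the optimised structure has a C1-H9 distance of 1.29 Å at the transition state. The forecast of 1.40 Å for C1-H9 was 0.11 Å too long, which counts as a hit. At the terminal carbon I find a C2-H4 distance of 1.49 Å. On that distance, the forecast of 1.60 Å for C2-H4 was 0.11 Å too long, which counts as a hit. The two bonds being given up stand at an H9-C9 distance of 1.44 Å and an H4-C4 distance of 1.31 Å.

How far along is each bond? A convention to note beforehand: the bond orders are of Wiberg's kind, in the IAO basis and the charges are IAO charges, at B3LYP-D3(BJ)/def2-SVP. On the hydride-side pair, C1-H9 stands at 58% of its change in bond order at the transition state, and H9-C9 stands at 58% of its change in bond order. On the other pair, C2-H4 stands at 41% of its change in bond order, and H4-C4 stands at 42% of its change in bond order. Over the set, on average the four forming and breaking bonds stand at 50% of their change in bond order. As for where the saddle point lies, the blind forecast that the transition state would be central holds: the saddle point is central.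

Charge flow between the fragments is worth keeping too: partner A has given up 0.16 e of charge at the transition state.

Last, the energies. Convention: barriers are counted from the separated molecules; unless something else is named they are given in electronic energy, in the gas phase, at ωB97M-V/def2-TZVP//B3LYP-D3(BJ)/def2-SVP. The decomposition at the geometry level goes like this: the 53.0 kcal/mol of electronic energy to distort partner A, the 17.6 kcal/mol of electronic energy to distort partner B and the electronic interaction energy of -26.5 kcal/mol between them add up to the barrier of 44.1 kcal/mol in electronic energy above the separated molecules at B3LYP-D3(BJ)/def2-SVP in the gas phase. The overall balance of the step is a reaction energy in electronic energy between the separate, relaxed molecules of the two sides at ωB97M-V/def2-TZVP//B3LYP-D3(BJ)/def2-SVP in the gas phase that comes to -6.7 kcal/mol. At this level, the step lies further downhill than the forecaster's guess of close to thermoneutral. For the climb itself the calculation gives a barrier in electronic energy above the separated molecules at ωB97M-V/def2-TZVP//B3LYP-D3(BJ)/def2-SVP in the gas phase that comes to 54.7 kcal/mol. The blind forecast of 42.0 kcal/mol for the barrier in electronic energy above the separated molecules at ωB97M-V/def2-TZVP//B3LYP-D3(BJ)/def2-SVP in the gas phase was 12.7 kcal/mol too low.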